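Start with what you can read off the drawing of `[H]/[N:8]=[C:2](\O)[CH2:5][N:6]=O`. C2 carries a hydroxyl group and a double bond to N8, and N8 bears one hydrogen. On the other side of C2 sits the methylene carbon C5, and C5 holds the nitroso group through N6. In the product `O=[N:6][NH:8][C:2](O)=[CH2:5]` the nitroso group stands on N8, and C5 is a terminal methylene carbon.

Which bonds have to change? N8-N6 forms. C5-N6 breaks. C2-C5 rises to a double bond, and N8-C2 drops to a single bond. The hydroxyl group stays on C2 throughout. The reacting atoms C2, C5, N6 and N8 make up a ring of four atoms at the transition state.

What would one say with only the drawings in hand? The forecaster reasoned that a migration through four centres would be costly, and it thought that the backbone would have to bring both of its ends within reach of the same nitrogen. It expected the barrier to stay under the cost of outright cleavage, since the new bond should already be partly made when the old one is going. The forecaster judged the nitroso group to be a stabilised leaving unit, so it expected the bond from carbon to give way before the bond to nitrogen closes. It thought that reactant and product should be alike in stability, so the transition state would sit midway. It expected one continuous event with no intermediate.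

Now you follow the path itself, and two conventions come before any number. On energies, barriers are counted from the minimum at the reactant end of the path; unless something else is named they are given in electronic energy, in the gas phase, at B3LYP-D3(BJ)/def2-SVP. On the bonds, by bond order is meant the Wiberg bond order in the IAO basis, by charge the IAO charge.

Where is the top of the climb? In the calculation the transition state lies at 44% of the stretch of the path in which the bonds change. Look at the migrating nitrogen close to that place, where N6 stands between its two partners: at 49% of the stretch of the path in which the bonds change the electronic energy at B3LYP-D3(BJ)/def2-SVP in the gas phase is 31.8 kcal/mol above the minimum at the reactant end of the path, with N8-N6 at 1.96 Å (bond order 0.51), C5-N6 at 2.42 Å (0.28).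

How high is the saddle point? The path has a barrier of 32.0 kcal/mol in electronic energy above the minimum at the reactant end of the path at B3LYP-D3(BJ)/def2-SVP in the gas phase. A single-point energy on the same geometries yields a barrier of 38.7 kcal/mol in electronic energy above the minimum at the reactant end of the path at ωB97M-V/def2-TZVP//B3LYP-D3(BJ)/def2-SVP in the gas phase. Concerning the height, the blind forecast of 40.0 kcal/mol for the barrier in electronic energy above the minimum at the reactant end of the path at B3LYP-D3(BJ)/def2-SVP in the gas phase lies 8.0 kcal/mol over the calculated value.

Which of the two bonds to N6 moves first? You can take each bond at its own midpoint: C5-N6 reaches half of its change at 33% of the stretch of the path in which the bonds change, and N8-N6 reaches half of its change at 58% of that stretch. As for the sequence, the blind forecast that C5-N6 would change before N8-N6 along the path holds: along the path N8-N6 lags behind C5-N6.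

And the place of the transition state among these changes? The forecast that the transition state would be central holds: judged by how far the bond changes have come, the transition state is central.

Next you go to the product end of the stretch and look at where the nitroso group has settled: at 99% of the stretch of the path in which the bonds change the electronic energy at B3LYP-D3(BJ)/def2-SVP in the gas phase is 13.7 kcal/mol above the minimum at the reactant end of the path, with N8-N6 at 1.41 Å (bond order 1.11), C5-N6 at 2.87 Å (0.01).

One question remains: does the path pause anywhere between these points? On the course of the path, the blind forecast that the path would run in one stage holds: along the path the bonds change in one stage.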